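`C[C:4](=[CH2:7])[CH2:2][O:3][S@@:6](=O)c1cc(F)cc(F)c1`

The bonds to make and break are C7-S6, which forms, and C2-O3, which breaks, in `C[C:4](=[CH2:7])[CH2:2][O:3][S@@:6](=O)c1cc(F)cc(F)c1>>C[C:4]([CH2:7][S:6](=O)(c1cc(F)cc(F)c1)=[O:3])=[CH2:2]`. Along the path C4-C2 rises to a double bond, C7-C4 drops to a single bond and O3-S6 gains double-bond character. At the transition state the reacting atoms form a ring of five atoms.

As drawn, from left to right, this step is a [2,3] rearrangement of an allyl sulfinate to an allyl sulfone.

How high is the saddle point of this step, and does its height stay one number once the kind of energy, the level or the medium is changed?

Every height needs a stated footing: here the level is ωB97M-V/def2-TZVP//B3LYP-D3(BJ)/def2-SVP in the gas phase, energies are told in electronic energy and a barrier is measured from the reactant at its lowest located minimum, save where something else is named. On that footing the calculation finds a barrier of 37.9 kcal/mol in electronic energy above the reactant at its lowest located minimum at ωB97M-V/def2-TZVP//B3LYP-D3(BJ)/def2-SVP in the gas phase.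

What becomes of this figure once the vibrations enter? With zero-point energy the step has a barrier of 36.7 kcal/mol in electronic energy with zero-point energy above the reactant at its lowest located minimum at ωB97M-V/def2-TZVP//B3LYP-D3(BJ)/def2-SVP in the gas phase. Seen on the geometry's own level, going from electronic energy to electronic energy with zero-point energy at B3LYP-D3(BJ)/def2-SVP in the gas phase lowers the barrier, counted from the reactant at its lowest located minimum, by 1.2 kcal/mol. Enthalpy is the next kind, with a barrier of 36.5 kcal/mol in enthalpy above the reactant at its lowest located minimum at ωB97M-V/def2-TZVP//B3LYP-D3(BJ)/def2-SVP in the gas phase.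

And free energy? The harmonic treatment yields a barrier of 36.9 kcal/mol in free energy (harmonic, 1 atm) above the reactant at its lowest located minimum at ωB97M-V/def2-TZVP//B3LYP-D3(BJ)/def2-SVP in the gas phase. On the geometry's own level, going from electronic energy to free energy (harmonic, 1 atm) at B3LYP-D3(BJ)/def2-SVP in the gas phase moves the barrier, counted from the reactant at its lowest located minimum, by 1.0 kcal/mol: the two values count as about the same. With the other standard state the step shows a barrier of 36.9 kcal/mol in free energy (harmonic, 1 M) above the reactant at its lowest located minimum at ωB97M-V/def2-TZVP//B3LYP-D3(BJ)/def2-SVP in the gas phase.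

What do the soft vibrations change? The treatment of low modes after Grimme gives each vibration an entropy between that of a harmonic oscillator and that of a free rotor, and the softer the vibration, the closer to the rotor, while zero-point energy and enthalpy stay harmonic. Treated this way, the step has a barrier of 36.7 kcal/mol in free energy (low modes after Grimme, 1 atm) above the reactant at its lowest located minimum at ωB97M-V/def2-TZVP//B3LYP-D3(BJ)/def2-SVP in the gas phase. At the other standard state it has a barrier of 36.7 kcal/mol in free energy (low modes after Grimme, 1 M) above the reactant at its lowest located minimum at ωB97M-V/def2-TZVP//B3LYP-D3(BJ)/def2-SVP in the gas phase.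

What do other levels make of the same geometries? Set side by side, level after level on the same structures (the saddle point and the minima on both sides, from B3LYP-D3(BJ)/def2-SVP), the barrier in electronic energy above the reactant at its lowest located minimum in the gas phase reads 36.6 kcal/mol at B3LYP-D3(BJ)/def2-SVP, 33.0 kcal/mol at B3LYP/6-31G(d), 37.2 kcal/mol at ωB97X-D/def2-TZVP and 37.9 kcal/mol at ωB97M-V/def2-TZVP. Taken one at a time, going from B3LYP-D3(BJ)/def2-SVP to B3LYP/6-31G(d)//B3LYP-D3(BJ)/def2-SVP, in electronic energy in the gas phase, lowers the barrier, counted from the reactant at its lowest located minimum, by 3.6 kcal/mol. Likewise, going from B3LYP-D3(BJ)/def2-SVP to ωB97X-D/def2-TZVP//B3LYP-D3(BJ)/def2-SVP, in electronic energy in the gas phase, moves the barrier, counted from the reactant at its lowest located minimum, by 0.6 kcal/mol: the two values count as about the same.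

What does a surrounding continuum do to the barrier? For the polar of the two solvents, going from the gas phase to a conductor-like polarizable continuum model of acetonitrile at B3LYP-D3(BJ)/def2-SVP, in electronic energy, lowers the barrier, counted from the reactant at its lowest located minimum, by 3.3 kcal/mol. With its second model, going from the gas phase to the SMD (solvation model based on density) continuum model of acetonitrile at B3LYP-D3(BJ)/def2-SVP, in electronic energy, lowers the barrier, counted from the reactant at its lowest located minimum, by 2.7 kcal/mol. The other solvent comes next: going from the gas phase to a conductor-like polarizable continuum model of toluene at B3LYP-D3(BJ)/def2-SVP, in electronic energy, lowers the barrier, counted from the reactant at its lowest located minimum, by 1.7 kcal/mol. In the same way, going from the gas phase to the SMD (solvation model based on density) continuum model of toluene at B3LYP-D3(BJ)/def2-SVP, in electronic energy, lowers the barrier, counted from the reactant at its lowest located minimum, by 1.3 kcal/mol.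

Where does the step lead? The path shows a reaction energy that comes to 3.1 kcal/mol in electronic energy between the minima at the two ends of the path at B3LYP-D3(BJ)/def2-SVP in the gas phase. It also shows a reaction energy that comes to -10.7 kcal/mol in electronic energy between the minima at the two ends of the path at ωB97M-V/def2-TZVP//B3LYP-D3(BJ)/def2-SVP in the gas phase.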